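For the step `c1(OC(=O)C)ccc(OC(=O)C)c2c1cc(cc2)CC[C@@H]1[C@@]2([C@@H](CC(=O)[C:8]1=[CH2:9])[C@@](C)(C(=O)OC)CCC2)C.C[CH:2]C>>[CH2:9]([CH:2](C)C)[C:8]1C(=O)C[C@H]2[C@](CCC[C@]2(C)[C@H]1CCc1ccc2c(OC(C)=O)ccc(c2c1)OC(C)=O)(C(OC)=O)C`, how long is the new bond at the saddle point and how high does the barrier lie?

As drawn, C9 is a methylene carbon that carries two hydrogens and is doubly bonded to the ring carbon C8. C8 sits between the ketone carbonyl carbon and the ring carbon that bears the side chain. C2 is the radical centre of the isopropyl radical, and it carries two methyl groups. One new bond forms, C9-C2, and C9-C8 turns into a single bond, which leaves the radical centre on C8 in the product. In kind, the step is an addition of a carbon radical at the methylene carbon of an alkene that bears a carbonyl group.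

The forecaster reasoned that the two methyl groups should make the isopropyl radical electron-rich and that the ketone should make C9 electron-poor. This polar match should lower the barrier. The forecaster thought that the ring framework around C8 should barely hinder attack at the terminal carbon C9. The forecaster argued that weak attraction between the partners should add slightly to the barrier. The forecaster reasoned that a strongly exothermic addition should have an early transition state. Polar activation should stretch the forming bond a little further.

The reactant has C9-C8 at 1.33 Å at the reactant end. The transition state shows C9-C2 measuring 2.40 Å at the transition state and a C9-C8 distance of 1.35 Å at the saddle. The product has C9-C2 measuring 1.55 Å at the product end of the path and a C9-C8 distance of 1.49 Å in the path's last minimum. The blind forecast of 2.32 Å for C9-C2 in the transition state turned out 0.08 Å too short.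

Now the energies. Barriers start from the complex of the two partners, as gas-phase electronic energy. A neural network potential named OrbMol v2 produced the energies and structures. The step has a barrier of 2.3 kcal/mol. The blind forecast of 5.5 kcal/mol for the barrier ended up 3.2 kcal/mol too high. For the product side the calculation shows a -35.2 kcal/mol reaction energy, between the minima at either end. The barrier starts from a single conformer and arrangement of the partners, and a lower one may exist. The potential approximates ωB97M-V/def2-TZVPD.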